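Barrier notes, so I can find them again. The drawing first: `COC(=O)[CH:6]=[N+:9]=[N-:2].C[C:1]#[C:5]CO>>COC(=O)[C@@H:6]1[N:9]=[N:2][C:1](C)=[C:5]1CO`. C6 carries one hydrogen and the methyl ester group, and it is bonded to N9 of the diazo unit, with N2 at the far end. In the other partner, C1 carries a methyl group and C5 a hydroxymethyl group, and the triple bond joins those two carbons. Two bonds form, C6-C5 and N2-C1, and a five-membered ring closes. C6-N9 drops to a single bond. C5-C1, drawn triple on the left, is drawn double in the ring.

The step drawn here, read from left to right, is a 1,3-dipolar cycloaddition of a diazo compound to an alkyne.

Now the forecaster's line of thought on the climb. The forecaster reasoned that the ester group on C6 would lower the empty orbital of the dipole. It expected the filled orbital of the alkyne to supply the main interaction. The forecaster judged the alkyne an unactivated partner carrying two weak donors. It also expected carbons that start linear to react somewhat less readily than those of a comparable alkene.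

On the overall energy change, the forecaster reasoned that two pi bonds would be traded for two new sigma bonds. It expected the high-energy diazo dipole to become an ordinary azo linkage in the ring. Lost conjugation between the ester and the diazo unit should offset part of that gain. The forecaster concluded that the net change would still be a release of energy.

Now the calculation. Here the level is ωB97M-V/def2-TZVP//B3LYP-D3(BJ)/def2-SVP in the gas phase, energies are told in electronic energy and a barrier is measured from the separated molecules, save where something else is named. The saddle point sits at a barrier that comes to 19.1 kcal/mol above the separated molecules, in electronic energy at ωB97M-V/def2-TZVP//B3LYP-D3(BJ)/def2-SVP in the gas phase. The blind forecast of 18.0 kcal/mol for the barrier in electronic energy above the separated molecules at ωB97M-V/def2-TZVP//B3LYP-D3(BJ)/def2-SVP in the gas phase turned out 1.1 kcal/mol too low, which counts as a hit.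

Next, the kinds of energy, one at a time. With zero-point energy included, the calculation has a barrier that comes to 20.8 kcal/mol above the separated molecules, in electronic energy with zero-point energy at ωB97M-V/def2-TZVP//B3LYP-D3(BJ)/def2-SVP in the gas phase. The enthalpy of activation is the enthalpy of the saddle point minus that of the separated molecules, meaning electronic energy plus zero-point energy, thermal energy and the pressure-volume term. Enthalpy comes out as a barrier that comes to 19.9 kcal/mol above the separated molecules, in enthalpy at ωB97M-V/def2-TZVP//B3LYP-D3(BJ)/def2-SVP in the gas phase. Free energy brings a barrier that comes to 34.9 kcal/mol above the separated molecules, in free energy (harmonic, 1 atm) at ωB97M-V/def2-TZVP//B3LYP-D3(BJ)/def2-SVP in the gas phase. Treating the low modes after Grimme gives a barrier that comes to 35.0 kcal/mol above the separated molecules, in free energy (low modes after Grimme, 1 atm) at ωB97M-V/def2-TZVP//B3LYP-D3(BJ)/def2-SVP in the gas phase. Changing the standard state gives a barrier that comes to 33.0 kcal/mol above the separated molecules, in free energy (harmonic, 1 M) at ωB97M-V/def2-TZVP//B3LYP-D3(BJ)/def2-SVP in the gas phase, and with the Grimme treatment as well, a barrier that comes to 33.1 kcal/mol above the separated molecules, in free energy (low modes after Grimme, 1 M) at ωB97M-V/def2-TZVP//B3LYP-D3(BJ)/def2-SVP in the gas phase.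

Then the same geometries at other levels. One set of structures, the saddle point and the minima on both sides as optimised at B3LYP-D3(BJ)/def2-SVP, gives a barrier in electronic energy above the separated molecules in the gas phase of 12.9 kcal/mol at B3LYP-D3(BJ)/def2-SVP, 20.3 kcal/mol at B3LYP/6-31G(d), 21.3 kcal/mol at M06-2X/def2-TZVP, 17.1 kcal/mol at ωB97X-D/def2-SVP and 19.1 kcal/mol at ωB97M-V/def2-TZVP. Set against B3LYP-D3(BJ)/def2-SVP, B3LYP/6-31G(d)//B3LYP-D3(BJ)/def2-SVP raises the barrier, counted from the separated molecules, by 7.4 kcal/mol; both barriers are in electronic energy in the gas phase. Set against B3LYP-D3(BJ)/def2-SVP, M06-2X/def2-TZVP//B3LYP-D3(BJ)/def2-SVP raises the barrier, counted from the separated molecules, by 8.4 kcal/mol; both barriers are in electronic energy in the gas phase. Set against B3LYP-D3(BJ)/def2-SVP, ωB97X-D/def2-SVP//B3LYP-D3(BJ)/def2-SVP raises the barrier, counted from the separated molecules, by 4.2 kcal/mol; both barriers are in electronic energy in the gas phase.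

Continuum solvent comes last. Going from the gas phase to a conductor-like polarizable continuum model of acetonitrile at B3LYP-D3(BJ)/def2-SVP, in electronic energy, raises the barrier, counted from the separated molecules, by 3.7 kcal/mol, and going from the gas phase to the SMD (solvation model based on density) continuum model of acetonitrile at B3LYP-D3(BJ)/def2-SVP, in electronic energy, raises the barrier, counted from the separated molecules, by 3.0 kcal/mol. Going from the gas phase to a conductor-like polarizable continuum model of toluene at B3LYP-D3(BJ)/def2-SVP, in electronic energy, raises the barrier, counted from the separated molecules, by 2.1 kcal/mol, and going from the gas phase to the SMD (solvation model based on density) continuum model of toluene at B3LYP-D3(BJ)/def2-SVP, in electronic energy, raises the barrier, counted from the separated molecules, by 1.8 kcal/mol.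

Finally, where the step leads. The path ends with a -41.2 kcal/mol reaction energy between the minima at the two ends of the path, in electronic energy at ωB97M-V/def2-TZVP//B3LYP-D3(BJ)/def2-SVP in the gas phase. The same path also has a -34.5 kcal/mol reaction energy between the minima at the two ends of the path, in electronic energy at B3LYP-D3(BJ)/def2-SVP in the gas phase. The separated sides show a -51.1 kcal/mol reaction energy between the separate, relaxed molecules of the two sides, in electronic energy at ωB97M-V/def2-TZVP//B3LYP-D3(BJ)/def2-SVP in the gas phase. The blind forecast of -47.0 kcal/mol for the reaction energy in electronic energy between the separate, relaxed molecules of the two sides at ωB97M-V/def2-TZVP//B3LYP-D3(BJ)/def2-SVP in the gas phase turned out 4.1 kcal/mol too high.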